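`N#C[C:8]1=[CH:2]CC[CH:7]=[CH:6]1.O=[N+]([O-])[C:4]#[C:3]C(F)(F)F`

The ring of six reacting atoms at the saddle point, C2, C8, C6, C7, C4 and C3, is where the bonds change in `N#C[C:8]1=[CH:2]CC[CH:7]=[CH:6]1.O=[N+]([O-])[C:4]#[C:3]C(F)(F)F>>N#C[C:8]1=[CH:6][C@@H:7]2CC[C@H:2]1[C:3](C(F)(F)F)=[C:4]2[N+](=O)[O-]`. As drawn, from left to right, this step is a Diels-Alder reaction with an alkyne as the dienophile.

The drawn structures give the changes. In `N#C[C:8]1=[CH:2]CC[CH:7]=[CH:6]1` a six-membered ring holds the double bonds C2-C8 and C6-C7, two methylene groups link C2 to C7, and C8 carries the cyano group. In `O=[N+]([O-])[C:4]#[C:3]C(F)(F)F` the triple bond C3-C4 has the trifluoromethyl group on C3 and the nitro group on C4. Two bonds form, C2-C3 and C7-C4. C2-C8 drops to a single bond, C6-C7 drops to a single bond, and C8-C6 rises to a double bond. C3-C4 is drawn triple on the left and double on the right. In `N#C[C:8]1=[CH:6][C@@H:7]2CC[C@H:2]1[C:3](C(F)(F)F)=[C:4]2[N+](=O)[O-]`, three bridges of two atoms each join C2 and C7: the two methylene groups, the pair C8 and C6, and the pair C3 and C4.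

The saddle point and the minima on both sides were optimised at B3LYP-D3(BJ)/def2-SVP, and each further level discussed here is a single point on those geometries. Two questions stay open from the structures alone. How high is the barrier to this step, and how far does the number differ from level to level? The discussion is confined to this saddle point and these levels.

As a convention, barriers are counted from the separated molecules; unless something else is named they are given in electronic energy, in the gas phase, at B3LYP-D3(BJ)/def2-SVP. The geometry's own level yields a barrier of 2.1 kcal/mol at B3LYP-D3(BJ)/def2-SVP in the gas phase, in electronic energy, above the separated molecules. For the step as a whole, the same level yields a -74.0 kcal/mol reaction energy at B3LYP-D3(BJ)/def2-SVP in the gas phase, in electronic energy, between the separate, relaxed molecules of the two sides.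

The same functional stripped of its dispersion term is B3LYP/def2-SVP. Its single points yield a barrier of 13.2 kcal/mol at B3LYP/def2-SVP//B3LYP-D3(BJ)/def2-SVP in the gas phase, in electronic energy, above the separated molecules. The step then carries a -63.4 kcal/mol reaction energy at B3LYP/def2-SVP//B3LYP-D3(BJ)/def2-SVP in the gas phase, in electronic energy, between the separate, relaxed molecules of the two sides. For the dispersion term itself, at B3LYP-D3(BJ)/def2-SVP, in electronic energy, the D3(BJ) dispersion term lowers the barrier, counted from the separated molecules, by 11.1 kcal/mol.

A second functional enters with PBE0-D3(BJ)/def2-SVP. Its single points give the step a -83.9 kcal/mol reaction energy at PBE0-D3(BJ)/def2-SVP//B3LYP-D3(BJ)/def2-SVP in the gas phase, in electronic energy, between the separate, relaxed molecules of the two sides. The calculation has a barrier of 1.8 kcal/mol at PBE0-D3(BJ)/def2-SVP//B3LYP-D3(BJ)/def2-SVP in the gas phase, in electronic energy, above the separated molecules. A second zero is available here, and against it stands a barrier of 10.1 kcal/mol at PBE0-D3(BJ)/def2-SVP//B3LYP-D3(BJ)/def2-SVP in the gas phase, in electronic energy, above the complex of the two partners. One caution: in a basis of this size each partner borrows the other's basis functions once the two are close, which lowers the complex and the transition state by a few kcal/mol against the separated molecules (basis-set superposition). Set against B3LYP-D3(BJ)/def2-SVP, PBE0-D3(BJ)/def2-SVP//B3LYP-D3(BJ)/def2-SVP moves the barrier, counted from the separated molecules, by 0.3 kcal/mol, which counts as about the same, both in electronic energy in the gas phase.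

The basis set changes next, with PBE0-D3(BJ)/def2-TZVP. Here the computed step has a barrier of 5.1 kcal/mol at PBE0-D3(BJ)/def2-TZVP//B3LYP-D3(BJ)/def2-SVP in the gas phase, in electronic energy, above the separated molecules. It also has a -76.2 kcal/mol reaction energy at PBE0-D3(BJ)/def2-TZVP//B3LYP-D3(BJ)/def2-SVP in the gas phase, in electronic energy, between the separate, relaxed molecules of the two sides. Against the geometry's own level, the comparison reads as a clause of its own: set against B3LYP-D3(BJ)/def2-SVP, PBE0-D3(BJ)/def2-TZVP//B3LYP-D3(BJ)/def2-SVP raises the barrier, counted from the separated molecules, by 3.0 kcal/mol, both in electronic energy in the gas phase.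

On the same optimised structures, the step also has a barrier of 9.4 kcal/mol at M06-2X/def2-TZVP//B3LYP-D3(BJ)/def2-SVP in the gas phase, in electronic energy, above the separated molecules. Its energy from side to side is a -70.1 kcal/mol reaction energy at M06-2X/def2-TZVP//B3LYP-D3(BJ)/def2-SVP in the gas phase, in electronic energy, between the separate, relaxed molecules of the two sides. Finally, set against B3LYP-D3(BJ)/def2-SVP, M06-2X/def2-TZVP//B3LYP-D3(BJ)/def2-SVP raises the barrier, counted from the separated molecules, by 7.3 kcal/mol, both in electronic energy in the gas phase.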